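Student: When somebody quotes "the barrier" of a step, which number do they mean?

Tutor: Let us take one step and read its structures: `CC(C)(C)/[C:6](=[CH:1]/[N-:7][N+:8]#[C:2]C)[CH3:9]>>CC(C)(C)[C:6](/[CH:1]=[N:7]\[N:8]=[CH:2]\C)=[CH2:9]`. On the left, C2 carries a methyl group and is triple-bonded to N8, which bears the positive formal charge. N7, with the negative formal charge, joins N8 to C1. C1 holds one hydrogen and is double-bonded to C6. C6 carries a tert-butyl group and the methyl carbon C9, and H9 is one of the hydrogens on C9. Comparing the two sides, H9-C9 breaks and H9-C2 forms. C9-C6 rises to a double bond, C1-N7 rises to a double bond, C6-C1 drops to a single bond, and C2-N8 drops from a triple to a double bond.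

As drawn, from left to right, this step is a [1,6] shift of hydrogen from a methyl group, cis to the dipole on the far carbon of the vinyl group, to the nitrile carbon of an N-vinyl nitrile imine, giving an azine. This shift is one of two rival steps of this nitrile imine, and this calculation does not show it to beat the other, ring closure to a 4H-pyrazole.

Two questions are open for this step. How high is the saddle point between these two structures? And how does that number move when we change the kind of energy we count?

To begin, what follows is electronic energy at ωB97M-V/def2-TZVP on geometries from B3LYP-D3(BJ)/def2-SVP in the gas phase, with each barrier counted from the reactant at its lowest located minimum, wherever nothing else is named. The step has a 26.3 kcal/mol barrier in electronic energy above the reactant at its lowest located minimum at ωB97M-V/def2-TZVP//B3LYP-D3(BJ)/def2-SVP in the gas phase.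

Zero-point energy is the vibrational energy that a molecule keeps even in its lowest vibrational state. With that term included, the step has a 23.6 kcal/mol barrier in electronic energy with zero-point energy above the reactant at its lowest located minimum at ωB97M-V/def2-TZVP//B3LYP-D3(BJ)/def2-SVP in the gas phase. Enthalpy is the next kind of energy, and there the step has a 22.7 kcal/mol barrier in enthalpy above the reactant at its lowest located minimum at ωB97M-V/def2-TZVP//B3LYP-D3(BJ)/def2-SVP in the gas phase. Free energy comes after it, and the calculation places the step at a 25.1 kcal/mol barrier in free energy (harmonic, 1 atm) above the reactant at its lowest located minimum at ωB97M-V/def2-TZVP//B3LYP-D3(BJ)/def2-SVP in the gas phase. Treating the low modes another way gives a 24.8 kcal/mol barrier in free energy (low modes after Grimme, 1 atm) above the reactant at its lowest located minimum at ωB97M-V/def2-TZVP//B3LYP-D3(BJ)/def2-SVP in the gas phase. The standard state is the last thing to change. For the harmonic treatment, the step then has a 25.1 kcal/mol barrier in free energy (harmonic, 1 M) above the reactant at its lowest located minimum at ωB97M-V/def2-TZVP//B3LYP-D3(BJ)/def2-SVP in the gas phase. With the low modes treated the other way, it has a 24.8 kcal/mol barrier in free energy (low modes after Grimme, 1 M) above the reactant at its lowest located minimum at ωB97M-V/def2-TZVP//B3LYP-D3(BJ)/def2-SVP in the gas phase.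

Each of these figures belongs to one saddle point, so a quoted barrier needs its kind of energy, its zero, its level and its medium named beside it.

Where does the step lead?

The step has a -27.2 kcal/mol reaction energy in electronic energy between the minima at the two ends of the path at ωB97M-V/def2-TZVP//B3LYP-D3(BJ)/def2-SVP in the gas phase. The path shows a -22.2 kcal/mol reaction energy in electronic energy between the minima at the two ends of the path at B3LYP-D3(BJ)/def2-SVP in the gas phase.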